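What has to be known before anything else is what stands on the page: `COC(=O)[N-:8][N+:2](C)=[CH2:9].COC[CH:7]=[CH2:3]>>COC[C@@H:7]1[CH2:9][N:2](C)[N:8](C(=O)OC)[CH2:3]1`. The forecaster's first thought on these structures was that the alkene should bring no activating conjugation, only a weakly donating alkoxymethyl substituent. The step drawn here, read from left to right, is a 1,3-dipolar cycloaddition of an azomethine imine to an alkene. Partner A is `[CH2:9]=[N+:2](C)[N-:8]C(=O)OC`, which bears N2, N8 and C9, and partner B is `[CH2:3]=[CH:7]COC`, which bears C3 and C7.

What can be read off the drawing without any calculation? In partner A, N2 bears the methyl group and is joined to both C9 and N8, while N8 bears the ester group. In partner B, C7 bears the methoxymethyl group and C3 is the methylene end. C9-C7 and N8-C3 are the two bonds that form. C9-N2 drops to a single bond, and C7-C3 drops to a single bond. Read round the drawn product, the ring runs through C7, C9, N2, N8 and C3, with the methoxymethyl group on C7 and the ester group on N8.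

A drawing says nothing of energies or distances, and three questions remain open. How high is the barrier? How long are the forming bonds at the saddle point? Where along the path does that saddle point lie?

On the height, the forecaster reasoned that the electronic match with the dipole would be weak. It expected the barrier of an ordinary, unactivated case rather than a fast one.

On the lengths, the forecaster argued that the ester group should spread the negative charge of N8 and make that nitrogen a less eager nucleophile. The forecaster pictured partial positive character building up at C7 as well. It expected C9-C7 to be the more advanced bond at the saddle point and N8-C3 to be the longer one.

On the position of the saddle point, the forecaster reasoned that trading two pi bonds for two sigma bonds should release a great deal of energy. The forecaster judged that the new bonds would be only partly formed at the saddle point and that the transition state would be central.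

Each of these claims now needs its number, and each number needs its terms. The level is ωB97M-V/def2-TZVP//B3LYP-D3(BJ)/def2-SVP in the gas phase, the energies are given in electronic energy and a barrier is counted from the complex of the two partners, unless something else is named.

Is there a single saddle point to speak of? The structure at the top of the climb has a single imaginary frequency of 318i cm-1. Along the path the bonds change in one stage.

How high, then, is that climb? Keeping the structures of the saddle point and of the minima on both sides as B3LYP-D3(BJ)/def2-SVP gave them, the barrier in electronic energy above the complex of the two partners in the gas phase is 10.9 kcal/mol at B3LYP-D3(BJ)/def2-SVP, 11.6 kcal/mol at M06-2X/6-311+G(d,p), 9.4 kcal/mol at PBE0-D3(BJ)/def2-TZVP, 12.6 kcal/mol at ωB97X-D/def2-SVP and 12.8 kcal/mol at ωB97M-V/def2-TZVP. The blind forecast of 21.0 kcal/mol for the barrier in electronic energy above the complex of the two partners at ωB97M-V/def2-TZVP//B3LYP-D3(BJ)/def2-SVP in the gas phase was 8.2 kcal/mol too high.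

What does it take to bring the two partners into the shape of the saddle point? The electronic distortion energy of partner B at B3LYP-D3(BJ)/def2-SVP in the gas phase, 6.7 kcal/mol, is smaller than that of partner A, 9.3 kcal/mol. Against that cost stands an electronic interaction energy of -16.4 kcal/mol between the two distorted partners at the transition state at B3LYP-D3(BJ)/def2-SVP in the gas phase.

And what waits at the far end of the path? The calculation arrives at a reaction energy of -44.5 kcal/mol in electronic energy between the minima at the two ends of the path at ωB97M-V/def2-TZVP//B3LYP-D3(BJ)/def2-SVP in the gas phase.

Next come the distances, one new bond at a time. The optimised saddle point has C9-C7 measuring 2.29 Å at the transition state. The forecast of 2.22 Å for C9-C7 was 0.07 Å too short, which counts as a hit.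

The second new bond needs the same check. The same structure has N8-C3 measuring 2.24 Å. The forecast of 2.30 Å for N8-C3 was 0.06 Å too long, which counts as a hit.

A length at the saddle point means little without its end point. The finished ring has C9-C7 measuring 1.54 Å at the product end of the path and N8-C3 measuring 1.47 Å.

The last question calls for a second measure of the bonds. Bond orders are Wiberg bond orders in the IAO basis and charges are IAO charges, at B3LYP-D3(BJ)/def2-SVP. The saddle point has C9-C7 with a bond order of 0.31 at the transition state and N8-C3 with a bond order of 0.29. The two bonds drawn double in the partners stand at C9-N2 with a bond order of 1.42 and C7-C3 with a bond order of 1.59.

What fraction of the road do the forming bonds have behind them? C9-C7 has covered 32% of the way to its product bond order, and N8-C3 has covered 30% of the way to its product bond order. The two forming bonds have made 31% of their change in bond order on average. The blind forecast that the transition state would be central does not hold: the saddle point is early.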